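The methyl member is `C[S@@:9]([S:2][CH3:3])=[O:4]>>[CH2:3]=[S:2].C[S:9][OH:4]`, and the cyano member is `N#C[S@:9]([S:2][CH3:3])=[O:4]>>[CH2:3]=[S:2].N#C[S:9][OH:4]`. Read from left to right, both reactions drawn here are of one class: each is a syn elimination of a thiosulfinate over five centres, giving a thiocarbonyl compound and a sulfenic acid.

The two structures differ in one group: on S9 the methyl member carries a methyl group, and the cyano member a cyano group. Each reactant is a thiosulfinate in which S9 bears that group and the oxygen O4 and is joined to S2; S2 carries the carbon C3, which holds three hydrogens, H3 among them. In both reactions H3-C3 breaks, H3-O4 forms, and S2-S9 breaks as well. C3-S2 rises to a double bond, and S9-O4 drops to a single bond. The changed group stands directly on S9, an atom that loses its bond to S2, and the group stays attached to S9 in both members. The products are the thiocarbonyl compound `C=S`, common to both reactions, and a sulfenic acid that retains the group on S9: `CSO` from the methyl member and `N#CSO` from the cyano member.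

The geometries come from B3LYP-D3(BJ)/def2-SVP for both kinds of energy, the harmonic frequencies from the same level; no lower barrier is named where the two lie within 1.0 kcal/mol; every barrier below is computed at B3LYP-D3(BJ)/def2-SVP in the gas phase; both members' barriers are counted from the reactant at its lowest located minimum; a free energy here means 298.15 K and an ideal gas at 1 atm for every molecule. In electronic energy, the methyl member has a barrier of 17.1 kcal/mol and the cyano member one of 15.8 kcal/mol; the gap is 1.3 kcal/mol, and the lower barrier is the cyano member's. In free energy the calculation gives 14.2 kcal/mol for the methyl member and 13.2 kcal/mol for the cyano member; the gap, 1.0 kcal/mol, is too close to call. The change from electronic energy to free energy moves the methyl member's barrier by -2.9 kcal/mol and the cyano member's by -2.6 kcal/mol; taken as the cyano member's barrier less the methyl member's, the gap is -1.3 kcal/mol in electronic energy and -1.0 kcal/mol in free energy, a move of 0.3 kcal/mol. With 64 pairs of 51 reactions of this class counted, a single barrier moves by a median of 3.3 kcal/mol, the gap of a pair by a median of 0.4 kcal/mol, signs left aside; eight of ten gaps stay within 0.7 kcal/mol; among the 32 pairs with a called gap in electronic energy the order is the same in free energy for 23, the other way round for none and too close to call for 9; the count takes in this pair too. With a further pair of the class in view, the gap in free energy is estimated as the gap in electronic energy, plus or minus 0.7 kcal/mol in eight cases of ten; a barrier by itself moves by 3.3 kcal/mol in the median, at least twice as far as a gap (0.4 kcal/mol); how true the harmonic treatment is lies outside these numbers. For this pair the gap's move is 0.3 kcal/mol: within the 0.7 kcal/mol that covers eight cases of ten; the cyano member has the lower barrier in electronic energy; in free energy the two are too close to call.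

How often such an estimate holds was counted on some computed cases of the class; for further cases it may hold less often.

Oxidised sulfur needs a larger basis than def2-SVP. Outside that comparison, on the same geometries, the more reliable ωB97M-V/def2-TZVP gives electronic barriers of 28.3 kcal/mol for the methyl member and 28.7 kcal/mol for the cyano member. By those values the two barriers are too close to rank.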